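`O=c1o[cH:1][cH:6][cH:5][cH:3]1.c1coc([CH:7]=[CH2:4])c1>>O=C1O[C@@H:1]2[CH:6]=[CH:5][C@H:3]1[CH2:4][C@@H:7]2c1ccco1`

`O=c1o[cH:1][cH:6][cH:5][cH:3]1.C1CC1[CH:7]=[CH2:4]>>O=C1O[C@H:1]2[CH:6]=[CH:5][C@@H:3]1[CH2:4][C@H:7]2C1CC1`

One class holds both reactions shown: taken from left to right as drawn, either one is a Diels-Alder reaction of a 2-pyrone with an alkene.

The 2-furyl member and the cyclopropyl member start from the same pyrone, in which C1 stands next to the ring oxygen and C3 next to the carbonyl carbon. The partner of the pyrone in each is an alkene with C7 as its substituted carbon and C4 as its methylene end. These two separate molecules stand on the left-hand side of each reaction; one bicyclic lactone stands on the right-hand side. The lactone has two bonds that the left-hand side lacks, C3-C4 and C1-C7, and no bond is gone outright as drawn. C3-C5, C6-C1 and C4-C7 each drops to a single bond, and C5-C6 rises to a double bond. On the right-hand side C1 and C3 are bridgeheads, linked through the ring oxygen and the carbonyl carbon, through C6 and C5, and through C7 and C4. The one group that is changed stands on C7: a furan ring, joined through the ring carbon next to its oxygen, in the 2-furyl member, and a cyclopropyl ring in the cyclopropyl member. On the left-hand side the group sits on an atom whose bonds change, next to C4. On the right-hand side it sits on that same atom, next to C4 and C1.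

Structures are not part of the comparison: reactants and products are the gas-phase ones in both media; lower means more negative or less positive, and a lower member is named only where the two differ by more than 1.0 kcal/mol; both reaction energies are defined alike: the difference between the separate, relaxed molecules of the two sides, with the left-hand side subtracted; the reaction energies compared are electronic ones, from the single level B3LYP-D3(BJ)/def2-SVP.

In the gas phase the 2-furyl member shows a reaction energy of -21.2 kcal/mol, the cyclopropyl member one of -25.5 kcal/mol: the cyclopropyl member is lower in reaction energy by 4.3 kcal/mol.

In a conductor-like polarizable continuum model of toluene the reaction energy of the 2-furyl member is -20.9 kcal/mol and that of the cyclopropyl member -25.0 kcal/mol; the cyclopropyl member's reaction energy is the lower of the two, by 4.1 kcal/mol.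

On paper, the cyclopropyl member's reaction forwards and the 2-furyl member's backwards add up to an exchange, whose energy is the cyclopropyl member's reaction energy less the 2-furyl member's.

From the gas phase to the conductor-like model of toluene, +0.3 kcal/mol is the shift of the 2-furyl member's reaction energy and +0.5 kcal/mol that of the cyclopropyl member's; the difference was -4.3 kcal/mol and becomes -4.1 kcal/mol: a change of 0.2 kcal/mol.

From 125 reactions of this class 178 pairs were formed and counted: by size, reaction energies shift by 0.5 kcal/mol in the median and differences change by 0.2 kcal/mol; eight in ten differences change by no more than 0.4 kcal/mol; ranking is possible in the gas phase for 124 pairs: in the conductor-like model of toluene the ranking comes out the same in 120, opposite in none, too close to call in 4; that count includes this pair.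

If the pair is a new one of this class, take the difference in the conductor-like model of toluene to be its value in the gas phase: within 0.4 kcal/mol of that value eight times out of ten; of the 124 ranked pairs the ranking survives in 120; single reaction energies are shifted at least twice as much, 0.5 kcal/mol against 0.2 kcal/mol in the median; whether the continuum model is right in itself, these counts do not say.

Held against that rule, this pair's difference changes by 0.2 kcal/mol, within the rule's 0.4 kcal/mol; the ranking is the same both times: the cyclopropyl member lies lower in the gas phase and in the conductor-like model of toluene.

How often such an estimate holds was counted on some computed cases of the class; for further cases it may hold less often.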